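For the step `CC(=O)[CH:6]=[N+:4]=[N-:9].CN(C)C(=O)[C:1]#[CH:5]>>CC(=O)[C@H:6]1[N:4]=[N:9][C:1](C(=O)N(C)C)=[CH:5]1`, how high is the barrier, how long are the two new bonds at the transition state, and where on the path does that transition state stand?

The forecaster could see the two structures, the bonds that change, the level and the medium; it could see no number of the calculation. The step drawn here, read from left to right, is a 1,3-dipolar cycloaddition of a diazo compound to an alkyne. Partner A is `CC(=O)[CH:6]=[N+:4]=[N-:9]`, which bears N4, C6 and N9, and partner B is `[CH:5]#[C:1]C(=O)N(C)C`, which bears C1 and C5. In partner A the chain runs from C6, which carries the acetyl group and one hydrogen, through the central nitrogen N4 to the terminal nitrogen N9. In partner B a triple bond joins C5, the terminal carbon with its hydrogen, to C1, which carries the dimethylamide group. Two bonds form: C6-C5 joins the acetyl-bearing carbon to the terminal alkyne carbon, and N9-C1 joins the terminal nitrogen to the amide-bearing carbon. A five-membered ring of C6, N4, N9, C1 and C5 closes, so C6 ends up as a ring carbon with four single bonds. C6-N4 drops to a single bond. C5-C1 is drawn triple in partner B and double in the ring.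

The forecaster reasoned that the acetyl group would make partner A poor in electrons at carbon. It reasoned that the dimethylamide group would make C5 the electron-poor end of partner B. The forecaster judged both partners to be electron-poor. It argued that this mutual poverty should push the barrier upward. The forecaster expected C6-C5 to be the shorter of the two new bonds at the transition state. It reasoned that C6 should be the nucleophilic end of partner A and that C5 should be the favourable site for it to meet. It expected N9-C1 to be the longer one, since the nitrogen terminus should be the less nucleophilic end. The forecaster reasoned that the step should be exothermic. It thought that both distances would stay well above their final values, and it concluded that the transition state would be early.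

For the calculated answer, the level is ωB97M-V/def2-TZVP//B3LYP-D3(BJ)/def2-SVP in the gas phase, the energies are given in electronic energy and a barrier is counted from the complex of the two partners, unless something else is named. The height of the climb comes out as a 21.8 kcal/mol barrier in electronic energy above the complex of the two partners at ωB97M-V/def2-TZVP//B3LYP-D3(BJ)/def2-SVP in the gas phase. The blind forecast of 15.0 kcal/mol for the barrier in electronic energy above the complex of the two partners at ωB97M-V/def2-TZVP//B3LYP-D3(BJ)/def2-SVP in the gas phase lies 6.8 kcal/mol under the calculated value. The whole step carries a -41.6 kcal/mol reaction energy in electronic energy between the minima at the two ends of the path at ωB97M-V/def2-TZVP//B3LYP-D3(BJ)/def2-SVP in the gas phase.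

Now the geometry of the saddle point. On the carbon side of the ring, the optimised structure has a C6-C5 distance of 2.11 Å at the transition state. The forecast of 2.20 Å for C6-C5 is 0.09 Å longer than the calculated value and counts as a hit. The nitrogen end of the new ring is a separate question. Here the calculation has an N9-C1 distance of 2.36 Å. The forecast of 2.55 Å for N9-C1 is 0.19 Å longer than the calculated value. The finished ring has a C6-C5 distance of 1.49 Å at the product end of the path and an N9-C1 distance of 1.43 Å.

The motion across the saddle point comes next. The structure has a single imaginary frequency of 476i cm-1. C6-C5 makes up 68% of the stretching of the two forming bonds in the imaginary mode, and N9-C1 makes up 32% of the stretching of the two forming bonds in the imaginary mode. How do the bonds change along the path? Along the path the bonds change in one stage.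

The remaining question is how far the bonds have travelled at the saddle point. Charges are IAO charges and bond orders are Wiberg bond orders in the IAO basis, at B3LYP-D3(BJ)/def2-SVP. The new bonds show a bond order of 0.37 for C6-C5 at the transition state and a bond order of 0.24 for N9-C1. Among the bonds already present, the structure has a bond order of 1.24 for C6-N4, a bond order of 2.47 for C5-C1 and a bond order of 2.31 for N4-N9. C6-C5 has covered 36% of the way to its product bond order, and N9-C1 has covered 22% of the way to its product bond order. The two forming bonds have made 29% of their change in bond order on average. The blind forecast that the transition state would be early holds: this is an early transition state.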